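`CS(=O)(=O)[N:1]=[N+:6]=[N-:2].COC(=O)OC[C:8]#[CH:9]`

The case opens with the groups on the reacting atoms. In the azide, a methanesulfonyl group stands on N1, at one end of the chain N1, N6, N2, and N2 at the other end carries no substituent. In the alkyne, the terminal carbon C9 bears a hydrogen, while C8 bears a methylene group linked through oxygen to a methyl carbonate group. The step as drawn is `CS(=O)(=O)[N:1]=[N+:6]=[N-:2].COC(=O)OC[C:8]#[CH:9]>>COC(=O)OC[c:8]1[n:2][n:6][n:1](S(C)(=O)=O)[cH:9]1`. As drawn, from left to right, this step is a 1,3-dipolar cycloaddition of an azide to an alkyne. Two bonds form, N1-C9 and N2-C8, and they close a ring through N1, N6, N2, C8 and C9. In the product, that ring carries the sulfonyl group on N1 and the hydrogen on C9.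

A single saddle point joins these structures, and its barrier can be quoted as several correct numbers. From which starting point is the count made? How far does the value move when other levels are applied to the same geometries?

Unless something else is named, an energy here is an electronic energy at ωB97M-V/def2-TZVP on geometries from B3LYP-D3(BJ)/def2-SVP in the gas phase and a barrier is counted from the separated molecules. For this step the calculation arrives at an 18.8 kcal/mol barrier in electronic energy above the separated molecules at ωB97M-V/def2-TZVP//B3LYP-D3(BJ)/def2-SVP in the gas phase. The two molecules also form a complex at the reactant end of the path, and that minimum offers a second zero. The same saddle point then carries a 22.8 kcal/mol barrier in electronic energy above the complex of the two partners at ωB97M-V/def2-TZVP//B3LYP-D3(BJ)/def2-SVP in the gas phase. Turning to the gap between the two zeros, counted from the complex of the two partners the barrier in electronic energy at B3LYP-D3(BJ)/def2-SVP in the gas phase is 8.4 kcal/mol higher than counted from the separated molecules. Keep basis-set superposition in mind: with a double-zeta basis, partners that sit close use each other's basis functions, so the complex and the saddle point both come out a few kcal/mol too low relative to the separated molecules.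

The second question concerns the method applied to fixed structures. Level after level on the same structures (the saddle point and the minima on both sides, from B3LYP-D3(BJ)/def2-SVP), the barrier in electronic energy above the separated molecules in the gas phase reads 12.1 kcal/mol at B3LYP-D3(BJ)/def2-SVP, 10.9 kcal/mol at B3LYP-D3(BJ)/6-31G(d), 16.2 kcal/mol at M06-2X/6-31G(d) and 18.8 kcal/mol at ωB97M-V/def2-TZVP. Two of these values can also be set against the level that supplied the geometries. In electronic energy in the gas phase, the change from B3LYP-D3(BJ)/def2-SVP to B3LYP-D3(BJ)/6-31G(d)//B3LYP-D3(BJ)/def2-SVP lowers the barrier, counted from the separated molecules, by 1.2 kcal/mol. The second comparison runs against the same reference. In electronic energy in the gas phase, the change from B3LYP-D3(BJ)/def2-SVP to M06-2X/6-31G(d)//B3LYP-D3(BJ)/def2-SVP raises the barrier, counted from the separated molecules, by 4.1 kcal/mol.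

The path ends at the closed ring of the product. The step has a reaction energy that comes to -61.5 kcal/mol in electronic energy between the minima at the two ends of the path at B3LYP-D3(BJ)/def2-SVP in the gas phase. It also has a reaction energy that comes to -64.0 kcal/mol in electronic energy between the minima at the two ends of the path at ωB97M-V/def2-TZVP//B3LYP-D3(BJ)/def2-SVP in the gas phase.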